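As drawn, the reaction `O=[S@:5]1[CH2:9][CH:6]=[CH:2][C@@H:7](c2ccc(C(F)(F)F)cc2)[O:4]1>>O=[S:5]=[O:4].FC(F)(F)c1ccc(/[CH:7]=[CH:2]/[CH:6]=[CH2:9])cc1` has substituents at two places: C7 bears a phenyl ring with a trifluoromethyl group para to the point of attachment, and S5 bears an exocyclic oxygen beside its ring bonds to O4 and C9. As drawn, from left to right, this step is a retro-hetero-Diels-Alder loss of sulfur dioxide from a sultine to a diene.

The reactant is a six-membered ring made up of S5, C9, C6, C2, C7 and O4, with one carbon-carbon double bond in the ring, between C6 and C2. C9 is a methylene carbon joined to S5 and C6, and it carries no substituent beyond its two hydrogens. C6 and C2 each carry one hydrogen. C7 carries one hydrogen and the aryl ring, and it is joined to C2 and O4. Both S5 and C7 are stereocentres as drawn.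

Two bonds break, C9-S5 and C7-O4, and the ring opens at both. C9-C6 rises to a double bond, C2-C7 rises to a double bond, O4-S5 rises to a double bond, and C6-C2 drops to a single bond. At the saddle point the reacting atoms form a ring of six atoms, and the transition state is endo. The sulfur departs as sulfur dioxide, in which S5 bears O4 and the exocyclic oxygen, each by a double bond. The organic product is an open-chain diene: C9 is a terminal methylene, the new double bond between C2 and C7 is drawn trans, and the aryl ring stays on C7. Neither S5 nor C7 is a stereocentre in the products.

On geometries from B3LYP-D3(BJ)/def2-SVP throughout: electronic energies in the gas phase, with barriers from the reactant at its lowest located minimum. -5.3 kcal/mol: by so much this step's barrier moves from B3LYP-D3(BJ)/def2-SVP, 16.9 kcal/mol, to B3LYP-D3(BJ)/def2-TZVP, 11.6 kcal/mol. In its class, 78 steps computed alike, the same change comes to -4.6 kcal/mol in the median and to between -5.3 kcal/mol and -3.2 kcal/mol in eight of ten: this step lies at the lower edge of that span. Add the class's median to a barrier at B3LYP-D3(BJ)/def2-SVP: in eight of ten or more of these steps the sum lay within 1.4 kcal/mol of the barrier at B3LYP-D3(BJ)/def2-TZVP; on a next step of the class allow for as much. Tried on this step: 12.3 kcal/mol expected, 11.6 kcal/mol found at B3LYP-D3(BJ)/def2-TZVP: off by 0.7 kcal/mol, inside the allowance.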